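`CC[C:4]#[N+:7][N-:6]C.CN(C)[C:8]#[N:9]`

Start with the groups at the reacting ends: one molecule has an ethyl group on C4 and a methyl group on N6, with N7 between those two atoms, and the other has a dimethylamino group on C8, with N9 at the end of its cyano group: `CC[C:4]#[N+:7][N-:6]C.CN(C)[C:8]#[N:9]>>CC[c:4]1[n:7][n:6](C)[c:8](N(C)C)[n:9]1`. The step drawn here, read from left to right, is a 1,3-dipolar cycloaddition of a nitrile imine to a cyano group.

The left side holds two separate molecules. The first is a chain of C4, N7 and N6, with a triple bond between C4 and N7, a plus charge on N7 and a minus charge on N6. The second is neutral, with a triple bond between C8 and N9. The right side holds one neutral molecule, a triazole: a five-membered ring of three nitrogens and two carbons, with no formal charges left.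

Two bonds are new on the product side. C4-N9 forms, joining the ethyl-bearing carbon to the end nitrogen of the cyano group. N6-C8 forms, joining the methyl-bearing nitrogen to the carbon of that group, and this closes the ring. The drawing pairs the atoms this way round, with the reverse pairing absent. The methyl group and the dimethylamino group therefore stand on neighbouring ring atoms. With the ring drawn in alternating bonds, C4-N7 goes from a triple bond to a double bond, and N9-C8 does the same.

Everything here is at B3LYP-D3(BJ)/def2-SVP in the gas phase, the geometries and harmonic frequencies too; the class is one in which two molecules become one; both reaction energies are differences between the separate, relaxed molecules of the two sides, product side less reactant side; each species counts as an ideal gas at 1 atm, 298.15 K. This step has an electronic reaction energy of -87.1 kcal/mol; in free energy it stands at -66.9 kcal/mol: a correction of +20.2 kcal/mol. +16.4 kcal/mol is the entropy term by itself: two freely moving molecules have become one, which trades translation and rotation for vibration; beside the entropy term stands +3.8 kcal/mol of zero-point energy and thermal enthalpy. For the 22,021 computed steps of whatever class in which two molecules become one, the largest with 28 non-hydrogen atoms, the middle one of the corrections is +18.1 kcal/mol; four in five stay between +16.1 kcal/mol and +19.7 kcal/mol; where no class is known, add 18.1 kcal/mol to the electronic reaction energy and keep a margin of 2.0 kcal/mol. The margin is too narrow for some kinds of joining, though, whose correction is only about 15 kcal/mol. The 63 steps counted for this class have their median correction at +19.5 kcal/mol, and four in five of the corrections lie between +18.5 kcal/mol and +20.3 kcal/mol; the step told here stands inside that range. For a further step of the class: add 19.5 kcal/mol to its electronic reaction energy to obtain the one in free energy; margin 1.0 kcal/mol, as far as that range reaches from the median; neither margin says how accurate a reaction energy is at this level: each measures the spread of the correction. For this step the coarser estimate is -69.0 kcal/mol, the computed value -66.9 kcal/mol: 2.1 kcal/mol away, outside the coarser rule's margin of 2.0 kcal/mol. The class's rule on this step: -87.1 kcal/mol plus 19.5 kcal/mol gives -67.6 kcal/mol, 0.7 kcal/mol from the computed -66.9 kcal/mol, inside the class's margin of 1.0 kcal/mol; here the class's rule comes nearer.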